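Start with what you can read off the drawing. One partner is `C=C/[CH:7]=[N+:4](/C)[O-:5]`: C7 carries a vinyl group and a hydrogen, N4 carries a methyl group, and O5 bears the negative formal charge. The other partner, in the ethoxy member, is `CCOC[C:3]#[CH:6]`: C6 carries a hydrogen and C3 carries a methylene, whose ether oxygen bears an ethyl group. In the isopropoxy member this partner is `CC(C)OC[C:3]#[CH:6]`, and nothing else is changed.

What has to happen? Two bonds form, C7-C3 and O5-C6, and you arrive at `C=C[C@H:7]1[N:4](C)[O:5][CH:6]=[C:3]1COCC`. C7-N4 drops to a single bond and C3-C6 drops to a double bond.

Where does the change sit? Neither on C3 nor next to it: the methylene and the ether oxygen stand between C3 and the group that differs.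

So what would you expect from the structures alone? The forecaster reasoned that the saturated methylene would insulate the alkyne from the ether group. It expected the electronic effect on the reacting carbons to be nearly identical in the two members. It thought that the larger isopropyl group might make a slightly more attractive long-range contact at the transition state. That contact would favour the isopropoxy member by a very small amount. The forecaster concluded that the two barriers should be the same.

The level is ωB97M-V/def2-TZVP//B3LYP-D3(BJ)/def2-SVP in the gas phase, the energies are given in electronic energy and a barrier is counted from the separated molecules, unless something else is named. As for the size of the gap, the blind forecast of 0.3 kcal/mol for the gap between the two barriers in electronic energy above the separated molecules at ωB97M-V/def2-TZVP//B3LYP-D3(BJ)/def2-SVP in the gas phase came out 1.2 kcal/mol too small. The blind forecast that the two barriers would come out about the same does not hold: the barrier in electronic energy above the separated molecules at ωB97M-V/def2-TZVP//B3LYP-D3(BJ)/def2-SVP in the gas phase for the ethoxy member, 13.4 kcal/mol, is higher than that for the isopropoxy member, 11.9 kcal/mol. Stated from one member to the other, the barrier in electronic energy above the separated molecules at ωB97M-V/def2-TZVP//B3LYP-D3(BJ)/def2-SVP in the gas phase of the isopropoxy member lies 1.5 kcal/mol below that of the ethoxy member.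

Now take each member's transition state. By bond order is meant the Wiberg bond order in the IAO basis, by charge the IAO charge, at B3LYP-D3(BJ)/def2-SVP. The group that differs hangs behind C3. The bond to ask about is C7-C3, and with it O5-C6. How do the two compare in the ethoxy member? At the transition state of the ethoxy member, O5-C6 and C7-C3 are about equally far along. And in the isopropoxy member? At the transition state of the isopropoxy member, O5-C6 and C7-C3 are about equally far along.

Where on the path does the saddle point sit? The transition state is early in both members. What about the charges on the reacting atoms and the evenness of the bond changes? The two members are about the same in the mean share of their change in bond order that the two forming bonds have made, the charge on C7, the charge on O5, the charge on C3, the charge on C6 and the synchronicity, all at the transition state.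

Where does the step end? The reaction energy in electronic energy between the separate, relaxed molecules of the two sides at ωB97M-V/def2-TZVP//B3LYP-D3(BJ)/def2-SVP in the gas phase for the ethoxy member, -46.4 kcal/mol, and that for the isopropoxy member, -47.0 kcal/mol, are about the same.

And what do you see at the level that produced the geometries? The barrier in electronic energy above the separated molecules at B3LYP-D3(BJ)/def2-SVP in the gas phase for the isopropoxy member, 7.7 kcal/mol, is lower than that for the ethoxy member, 9.0 kcal/mol.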